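`O=[C:7]1[CH2:3][CH:9](Br)[CH2:8]1>>O=[C:7]=[CH2:3].Br[CH:9]=[CH2:8]`

`CC(C)C[CH:9]1[CH2:3][C:7](=O)[CH2:8]1>>CC(C)C[CH:9]=[CH2:8].O=[C:7]=[CH2:3]`

The two reactions shown share their class: either one, taken from left to right as drawn, is a [2+2] cycloreversion of a cyclobutanone to a ketene and an alkene.

The bromo member and the isobutyl member each have one molecule on the left-hand side, a cyclobutanone with a single four-membered ring. In that ring the carbonyl carbon C7 is bonded to the methylene carbons C3 and C8, and each of these is bonded to C9. In both reactions C3-C9 and C8-C7 break. C3-C7 rises to a double bond, and C9-C8 rises to a double bond. The right-hand side of each reaction holds two molecules: the ketene, built on C7 and C3, and an alkene, built on C9 and C8. The one group changed is the group on C9: a bromo group in the bromo member, an isobutyl group in the isobutyl member. It stands directly on an atom whose bonds change, on ring carbon C9 on the left-hand side and on alkene carbon C9 on the right-hand side.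

For both members the reaction energy is taken between the separate, relaxed molecules of the two sides, right-hand side less left-hand side; the four numbers rest on the structures optimised at B3LYP-D3(BJ)/def2-SVP, on which the harmonic frequencies are computed at the same level; what is compared throughout is the reaction energy at B3LYP-D3(BJ)/def2-SVP in the gas phase; two reaction energies within 1.0 kcal/mol of each other are too close to call; otherwise the more negative one is named as the lower; the conditions behind a free energy are an ideal gas at 1 atm for each molecule, and 298.15 K; one molecule ends as two in both reactions: translation and rotation are gained at the cost of vibration, a gain of entropy that the free energy counts and the electronic energy does not.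

For the reaction energy in electronic energy the calculation returns 27.7 kcal/mol for the bromo member and 26.6 kcal/mol for the isobutyl member: the isobutyl member is lower in reaction energy by 1.1 kcal/mol.

Taken in free energy, the reaction energy is 11.5 kcal/mol in the bromo member's case and 10.4 kcal/mol in the isobutyl member's; the two differ by 1.1 kcal/mol, with the isobutyl member the lower.

Run the isobutyl member's reaction forwards and the bromo member's backwards, on paper: the energy of that exchange is the isobutyl member's reaction energy less the bromo member's.

On going from electronic energy to free energy the reaction energy of the bromo member shifts by -16.2 kcal/mol, the one of the isobutyl member by -16.2 kcal/mol; the difference is -1.1 kcal/mol both times: unchanged to the tenth.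

For this class the count runs over 49 pairs, which draw on 48 reactions: a pair's difference changes by a median of 0.4 kcal/mol, against 16.2 kcal/mol for a reaction energy alone, both as sizes; in eight pairs out of ten the change is 0.7 kcal/mol or less; a lower member is named in electronic energy in 38 pairs; in free energy that member stays lower in 38, gives way in none, and the call is too close in none; that count includes this pair.

If a further pair from the class is to be judged, the difference in electronic energy is kept as the estimate in free energy, with 0.7 kcal/mol either way covering eight cases out of ten; in 38 of the 38 ranked pairs the lower member stays the same; the 0.4 kcal/mol of a difference compares with 16.2 kcal/mol for a reaction energy on its own: at least double; the accuracy of the harmonic treatment is not what these counts test.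

In this pair the difference is the same to the tenth at both settings, within the rule's 0.7 kcal/mol; the isobutyl member stays the lower member, in electronic energy and in free energy.

How often such an estimate holds was counted on some computed cases of the class; for further cases it may hold less often.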